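Seeing the structures, the forecaster thought of a four-membered lactone ring in the drawn step. The step is `CN(C)C(=O)[C@:3]1(C)[CH2:1][O:8][C:6]1=O>>CN(C)C(=O)[C:3](C)=[C:6]=O.[CH2:1]=[O:8]`. The step drawn here, read from left to right, is a [2+2] cycloreversion of a beta-lactone to a ketene and a carbonyl compound. In the reactant, the ring consists of C3, C1, O8 and C6. C3 carries a methyl group and the dimethylamide carbonyl group, C1 is a methylene carbon bound to the ring oxygen O8, and C6 is the lactone carbonyl carbon. The ring bonds C3-C1 and O8-C6 break. C3-C6 rises to a double bond in the ketene, and C1-O8 rises to a double bond in formaldehyde.

The forecaster reasoned that the two cleavages would differ. It reasoned that charge separation along C3-C1 would be well supported. C3 should carry electron density delocalised onto the amide carbonyl, and C1 should carry positive character delocalised onto O8. The forecaster judged that O8-C6 would have no comparable support for partial cleavage. It reasoned that the ketene carbon C6 would become linear only once that bond was nearly gone. The forecaster expected C3-C1 to be the more stretched bond at the transition state, and it expected O8-C6 to lag behind with moderate elongation. The forecaster expected the step as a whole to be strongly endothermic. Two strong sigma bonds would be traded for two pi bonds, and the ketene would be a high-energy product. From that endothermicity the forecaster concluded that the transition state should be late, with substantial product character. The forecaster inferred a barrier from the same endothermicity, and it expected the ketene-stabilising substituents to reduce that barrier somewhat.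

The energies come next. The level is M06-2X/def2-TZVP//B3LYP-D3(BJ)/def2-SVP in the gas phase and the energies are given in electronic energy, unless something else is named; a barrier is counted from the reactant at its lowest located minimum. The calculation places the overall balance of the step at a reaction energy in electronic energy between the separate, relaxed molecules of the two sides at M06-2X/def2-TZVP//B3LYP-D3(BJ)/def2-SVP in the gas phase that comes to 35.0 kcal/mol. The climb itself comes out as a 62.6 kcal/mol barrier in electronic energy above the reactant at its lowest located minimum at M06-2X/def2-TZVP//B3LYP-D3(BJ)/def2-SVP in the gas phase. The blind forecast of 47.0 kcal/mol for the barrier in electronic energy above the reactant at its lowest located minimum at M06-2X/def2-TZVP//B3LYP-D3(BJ)/def2-SVP in the gas phase lies 15.6 kcal/mol under the calculated value.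

The path has a single stage. At the transition state, the amide carbonyl group is s-trans to the forming C3-C6 double bond. Attention now moves to the ring bonds that break. The carbon-carbon ring bond shows a C3-C1 distance of 1.54 Å at the reactant end of the path and a C3-C1 distance of 2.31 Å at the transition state. For this bond, the forecast of 2.25 Å for C3-C1 is 0.06 Å shorter than the calculated value and counts as a hit. The ring bond from oxygen to the carbonyl carbon shows an O8-C6 distance of 1.35 Å at the reactant end of the path and an O8-C6 distance of 1.83 Å at the transition state. The forecast of 1.85 Å for O8-C6 is 0.02 Å longer than the calculated value and counts as a hit.

How far the bonding has changed is a separate question. The bond orders are of Wiberg's kind, in the IAO basis and the charges are IAO charges, at B3LYP-D3(BJ)/def2-SVP. The breaking bonds carry a C3-C1 bond order of 0.30 at the transition state and an O8-C6 bond order of 0.40. The other two ring bonds carry a C3-C6 bond order of 1.33 and a C1-O8 bond order of 1.46. In terms of progress, C3-C1 has made 70% of its change in bond order, and O8-C6 has made 64% of its change in bond order. The two breaking bonds have made 67% of their change in bond order on average, with a synchronicity of 0.96 at the transition state. On the question of position, the blind forecast that the transition state would be late holds: this is a late transition state.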